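I look at the groups first. The ring of `CO[C@H:8]1[CH:9]=[C:3](C[Si](C)(C)C)[C:6]1=O` has four atoms, all carbon. C8 carries a methoxy group and one hydrogen. C3 carries a trimethylsilylmethyl group. C6 carries the carbonyl oxygen, and C9 carries one hydrogen.

Now I write the whole step down: `CO[C@H:8]1[CH:9]=[C:3](C[Si](C)(C)C)[C:6]1=O>>CO/[CH:8]=[CH:9]\[C:3](C[Si](C)(C)C)=[C:6]=O`.

I read the bonds off that drawing. C6-C8 breaks. C3-C9 drops to a single bond. C6-C3 rises to a double bond. C9-C8 rises to a double bond. That opens the ring.

As drawn, from left to right, this step is an electrocyclic ring opening of a cyclobutenone to a vinylketene.

What would the structures lead one to expect? The forecaster reasoned that the barrier should come from partial loss of the ring bond ahead of the new conjugation. It reasoned that a donor on C8 should help the saddle point by rotating outward. The forecaster inferred from the product that the methoxy group rotates inward toward the ketene. It judged this the less favourable sense for a donor. The forecaster concluded that the barrier should lie above what outward rotation would give. The trimethylsilylmethyl group on C3 was thought to change little. For the end of the step, the forecaster reasoned that opening the ring would be largely offset by forming a less stable ketene. It expected the inward methoxy geometry to add a small cost in the product. The forecaster concluded that the step should be uphill.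

Now I need an energy. The level is ωB97M-V/def2-TZVP//B3LYP-D3(BJ)/def2-SVP in the gas phase and the energies are given in electronic energy, unless something else is named; a barrier is counted from the reactant at its lowest located minimum.

The calculation arrives at a barrier of 38.2 kcal/mol in electronic energy above the reactant at its lowest located minimum at ωB97M-V/def2-TZVP//B3LYP-D3(BJ)/def2-SVP in the gas phase.

The blind forecast of 32.0 kcal/mol for the barrier in electronic energy above the reactant at its lowest located minimum at ωB97M-V/def2-TZVP//B3LYP-D3(BJ)/def2-SVP in the gas phase lies 6.2 kcal/mol under the calculated value.

I change the starting point next. The count from the path's own end gives a barrier of 37.0 kcal/mol in electronic energy above the minimum at the reactant end of the path at ωB97M-V/def2-TZVP//B3LYP-D3(BJ)/def2-SVP in the gas phase.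

Then I keep the geometries and change the level. The barrier in electronic energy above the reactant at its lowest located minimum in the gas phase, always with the saddle point and the minima on both sides as optimised at B3LYP-D3(BJ)/def2-SVP, comes to 34.9 kcal/mol at B3LYP-D3(BJ)/def2-SVP, 37.4 kcal/mol at M06-2X/6-311+G(d,p), 39.1 kcal/mol at ωB97X-D/6-311+G(d,p) and 38.2 kcal/mol at ωB97M-V/def2-TZVP.

I take the shifts one at a time. Set against B3LYP-D3(BJ)/def2-SVP, M06-2X/6-311+G(d,p)//B3LYP-D3(BJ)/def2-SVP raises the barrier, counted from the reactant at its lowest located minimum, by 2.4 kcal/mol, both in electronic energy in the gas phase. Set against B3LYP-D3(BJ)/def2-SVP, ωB97X-D/6-311+G(d,p)//B3LYP-D3(BJ)/def2-SVP raises the barrier, counted from the reactant at its lowest located minimum, by 4.2 kcal/mol, both in electronic energy in the gas phase.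

Where does the step lead? The path ends with a reaction energy of 0.5 kcal/mol in electronic energy between the minima at the two ends of the path at ωB97M-V/def2-TZVP//B3LYP-D3(BJ)/def2-SVP in the gas phase.

I also note a reaction energy of -3.4 kcal/mol in electronic energy between the minima at the two ends of the path at B3LYP-D3(BJ)/def2-SVP in the gas phase.

The separate molecules show a reaction energy of 1.6 kcal/mol in electronic energy between the separate, relaxed molecules of the two sides at ωB97M-V/def2-TZVP//B3LYP-D3(BJ)/def2-SVP in the gas phase.

The blind forecast of 6.0 kcal/mol for the reaction energy in electronic energy between the separate, relaxed molecules of the two sides at ωB97M-V/def2-TZVP//B3LYP-D3(BJ)/def2-SVP in the gas phase lies 4.4 kcal/mol over the calculated value.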